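`COC(=O)[C@:3]12C[C@H](c3ccoc3)[C@H:1]([CH:4]=[CH:2]1)[O:9][C:5]2=O`

Take the bonds C3-C5 and C1-O9 in this reaction: `COC(=O)[C@:3]12C[C@H](c3ccoc3)[C@H:1]([CH:4]=[CH:2]1)[O:9][C:5]2=O>>COC(=O)[C:3]1=[CH:2][CH:4]=[CH:1][C@@H](c2ccoc2)C1.O=[C:5]=[O:9]`. As drawn, from left to right, this step is a retro-Diels-Alder loss of carbon dioxide from the bicyclic adduct of a 2-pyrone and an alkene. What happens to those two bonds? Both break, and no bond forms between atoms that were apart. How is the reactant built? Here it is without labels: `COC(=O)[C@]12C=C[C@H](OC1=O)[C@@H](c1ccoc1)C2`. C3 and C1 are its bridgeheads, and three bridges of two atoms each run between them. Any two bridges make a six-membered ring. The first bridge is the alkene C2-C4, with one hydrogen on each carbon; C2 is bonded to C3, and C4 is bonded to C1. The second is the lactone: C5 carries the carbonyl oxygen and is bonded to C3, while the ring oxygen O9 is bonded to C1. The third is saturated: a methylene carbon stands on C3, and a carbon bearing a hydrogen and a furan ring stands on C1. What sits on the bridgeheads themselves? C3 has no hydrogen and carries a methyl ester group; C1 carries one hydrogen. And what comes out? C5 and O9 leave as `O=[C:5]=[O:9]`, where O9-C5 rises to a double bond. The other product is the cyclohexadiene `COC(=O)[C:3]1=[CH:2][CH:4]=[CH:1][C@@H](c2ccoc2)C1`. In its ring C3-C2 rises to a double bond, C4-C1 rises to a double bond, and C2-C4 drops to a single bond, which leaves the ester group on a doubly bonded carbon. The geometries come from B3LYP-D3(BJ)/def2-SVP; the barriers, electronic energies in the gas phase, count from the reactant at its lowest located minimum. At B3LYP-D3(BJ)/def2-SVP this step's barrier is 29.2 kcal/mol, at B3LYP-D3(BJ)/def2-TZVP 27.0 kcal/mol: a move by -2.2 kcal/mol. Eight of ten of the 244 steps of its class computed alike show a move between -3.0 kcal/mol and -1.9 kcal/mol, with a median of -2.4 kcal/mol: this step lies inside that span. For a next step of this class computed alike, add the class's median to its barrier at B3LYP-D3(BJ)/def2-SVP and allow 0.6 kcal/mol either way for the barrier at B3LYP-D3(BJ)/def2-TZVP: in the class itself that held for eight of ten or more of the steps. Left as it stands, this step's 29.2 kcal/mol at B3LYP-D3(BJ)/def2-SVP lies 2.2 kcal/mol from its barrier at B3LYP-D3(BJ)/def2-TZVP; the sum with the median, 26.8 kcal/mol, is 0.2 kcal/mol off, within the allowance. This step is itself among the 244 steps counted. B3LYP-D3(BJ)/def2-TZVP puts this step's barrier too low: on the same geometries ωB97M-V/def2-TZVP gives 36.2 kcal/mol.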